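I start where the forecaster started. The forecaster thought of a thermal shift of an allyl group from oxygen to the ring. I write down the reactant, `C=CO[C@@H:10]([CH:9]=[CH2:13])[O:5][c:4]1[cH:3][cH:12][cH:8][cH:7][cH:11]1`, and the product, `C=CO/[CH:10]=[CH:9]/[CH2:13][C@H:3]1[C:4](=[O:5])[CH:11]=[CH:7][CH:8]=[CH:12]1`. The drawn structures tell me what has to happen. O5-C10 breaks. C3-C13 forms. C10-C9 rises to a double bond. C9-C13 drops to a single bond. C4-O5 rises to a double bond. Six atoms make the ring of the transition state: O5, C4, C3, C13, C9 and C10, arranged as a chair. The remaining ring carbons C12, C8, C7 and C11 lie outside that ring.

Now the forecaster's reasoning, step by step. The forecaster reasoned that the benzene ring gives up its cyclic conjugation in the product, and it thought that this would make the climb costly. C10 carries a second oxygen, that of the vinyloxy group. The forecaster argued that this oxygen should steady positive character on C10 as the bond to O5 stretches. It reasoned that O5 could carry negative charge as well. The forecaster concluded that these two effects should take something off the barrier of a plain aryl allyl ether. For the forming bond the forecaster assumed a distance usual for a chair shift of this sort. For the breaking bond the forecaster pictured a clear stretch beyond an ordinary carbon-oxygen bond, yet it thought that the bond would still be short of severed. The forecaster judged that the bond orders around the ring would be about midway through their exchange, so the guessed position of the saddle point was central.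

I turn to the calculation and take geometry before energy. I look at the new carbon-carbon contact. The optimised saddle point has C3-C13 at 2.27 Å at the transition state. The forecast of 2.25 Å for C3-C13 is 0.02 Å shorter than the calculated value and counts as a hit. Next I look at the ether bond. It starts with O5-C10 at 1.42 Å at the reactant end of the path, and the saddle point has O5-C10 at 2.28 Å at the transition state. On this distance, the forecast of 2.05 Å for O5-C10 is 0.23 Å shorter than the calculated value.

How far have the two bonds come? I need a convention for that: bond orders are Wiberg bond orders in the IAO basis and charges are IAO charges, at B3LYP-D3(BJ)/def2-SVP. By this count O5-C10 has made 80% of its change in bond order at the transition state, and C3-C13 has made 34% of its change in bond order. I commit to the average too: the two forming and breaking bonds have made 57% of their change in bond order on average. As for where the saddle point sits, the blind forecast that the transition state would be central holds: the saddle point is central.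

Only the energy is left. One convention before it: barriers are counted from the minimum at the reactant end of the path; unless something else is named they are given in electronic energy, in the gas phase, at ωB97X-D/def2-TZVP//B3LYP-D3(BJ)/def2-SVP. The path ends with a 12.6 kcal/mol reaction energy in electronic energy between the minima at the two ends of the path at ωB97X-D/def2-TZVP//B3LYP-D3(BJ)/def2-SVP in the gas phase. The climb comes out as a 36.4 kcal/mol barrier in electronic energy above the minimum at the reactant end of the path at ωB97X-D/def2-TZVP//B3LYP-D3(BJ)/def2-SVP in the gas phase. The blind forecast of 28.0 kcal/mol for the barrier in electronic energy above the minimum at the reactant end of the path at ωB97X-D/def2-TZVP//B3LYP-D3(BJ)/def2-SVP in the gas phase lies 8.4 kcal/mol under the calculated value.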